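Note to self, start from the drawing: `C/[N:4]=[CH:6]/[O:5][c:2]1ccc(C2CCC2)cn1>>C[N:4]([CH:6]=[O:5])[c:2]1ccc(C2CCC2)cn1`. C2 is a pyridine carbon next to the ring nitrogen, and it carries O5. O5 is bonded to C6, C6 bears one hydrogen and is double-bonded to N4, and N4 carries the methyl group. Reading across the arrow, C2-N4 forms and C2-O5 breaks. O5-C6 rises to a double bond and C6-N4 drops to a single bond. The product has a formyl group on N4.

The pair differs in one group. The cyclobutyl member, `C/[N:4]=[CH:6]/[O:5][c:2]1ccc(C2CCC2)cn1`, has a cyclobutyl ring on the pyridine carbon para to C2. The hydrogen member, `C/N=C/Oc1ccccn1`, has a hydrogen on that carbon. That carbon is neither a reacting atom nor bonded to one.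

The forecaster pictured N4 attacking C2 in a substitution on the ring. It reasoned that the barrier would depend on how electrophilic C2 was and how well the ring could take up negative charge. The forecaster argued that a saturated alkyl group para to C2 should be a weak donor. That donor should put slightly more electron density on C2, and it should make the attack by N4 slightly harder. The forecaster concluded that the cyclobutyl member would have the slightly higher barrier, with a gap small enough for the two barriers to count as the same.

Unless something else is named, an energy here is an electronic energy at ωB97M-V/def2-TZVP on geometries from B3LYP-D3(BJ)/def2-SVP in the gas phase and a barrier is counted from the reactant at its lowest located minimum. The blind forecast that the two barriers would come out about the same does not hold: the barrier in electronic energy above the reactant at its lowest located minimum at ωB97M-V/def2-TZVP//B3LYP-D3(BJ)/def2-SVP in the gas phase for the cyclobutyl member, 41.0 kcal/mol, is higher than that for the hydrogen member, 39.7 kcal/mol. On the size of the gap, the blind forecast of 0.4 kcal/mol for the gap between the two barriers in electronic energy above the reactant at its lowest located minimum at ωB97M-V/def2-TZVP//B3LYP-D3(BJ)/def2-SVP in the gas phase came out 0.9 kcal/mol too small. Member against member, the barrier in electronic energy above the reactant at its lowest located minimum at ωB97M-V/def2-TZVP//B3LYP-D3(BJ)/def2-SVP in the gas phase of the cyclobutyl member lies 1.3 kcal/mol above that of the hydrogen member.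

Now each transition state. By bond order is meant the Wiberg bond order in the IAO basis, at B3LYP-D3(BJ)/def2-SVP. The group sits para to C2, and C2 is the atom that holds both changing bonds. The bonds to ask about are C2-N4, then C2-O5. The two members are about the same in the C2-N4 distance, the C2-O5 distance, the mean share of their change in bond order that the two forming and breaking bonds have made and the synchronicity, all at the transition state. C2-O5 and C2-N4 are about equally far along at the transition state of the hydrogen member, and at the transition state of the cyclobutyl member, C2-O5 and C2-N4 are about equally far along. Along the path, the transition state is central in both members.

At the product end of the step, the reaction energy in electronic energy between the reactant and the product, each at its lowest located minimum at ωB97M-V/def2-TZVP//B3LYP-D3(BJ)/def2-SVP in the gas phase for the hydrogen member, -22.1 kcal/mol, and that for the cyclobutyl member, -22.1 kcal/mol, are about the same. A final look at the two barriers: the barrier in electronic energy above the reactant at its lowest located minimum at B3LYP-D3(BJ)/def2-SVP in the gas phase for the hydrogen member, 40.0 kcal/mol, is lower than that for the cyclobutyl member, 41.1 kcal/mol.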